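`C[N-:8][N+:7]#[C:3]C(F)(F)F.C[C:1]#[CH:5]`

Notes to self, starting from the ring of five reacting atoms at the saddle point, N8, N7, C3, C5 and C1, in this step: `C[N-:8][N+:7]#[C:3]C(F)(F)F.C[C:1]#[CH:5]>>C[n:8]1[n:7][c:3](C(F)(F)F)[cH:5][c:1]1C`. The step drawn here, read from left to right, is a 1,3-dipolar cycloaddition of a nitrile imine to an alkyne.

Take the left-hand molecule. In the nitrile imine, N8, N7 and C3 stand in a row. N8 carries a methyl group and the formal negative charge. N7 carries the formal positive charge and has no substituent of its own; it has a single bond to N8 and a triple bond to C3. C3 carries the trifluoromethyl group, so three fluorines stand on the carbon attached to C3.

The second molecule is propyne, neutral, and it brings two reacting atoms. C1 and C5 are joined by the triple bond. C1 carries a methyl group and C5 carries the terminal hydrogen. The two ends of the alkyne differ, and so do the two ends of the nitrile imine. Three carbon substituents stand on reacting atoms in all: the methyl groups on N8 and C1 and the trifluoromethyl group on C3.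

Now the pairing as drawn. C3-C5 forms, joining the carbon with the trifluoromethyl group to the hydrogen-bearing end of the alkyne. N8-C1 forms, joining the two methylated atoms. Those are the two new bonds. No bond breaks in the drawing, and every atom of both molecules ends up in the one product. C3-N7 and C5-C1 are triple bonds on the left of the arrow and ring bonds on the right. N7-N8 is a ring bond on the right too.

What is new in the product is a neutral five-membered ring closed by those two new bonds, in which N7 bears nothing beyond its two ring neighbours and C5 bears its hydrogen.

Counted from the separated molecules; in this class two molecules meet at the saddle point; all at B3LYP-D3(BJ)/def2-SVP, geometries and harmonic frequencies too, as ideal gases at 298.15 K and 1 atm each. A Gibbs free energy of activation adds to the electronic barrier the changes in zero-point energy, thermal enthalpy and, times minus the temperature, entropy. The barrier goes from 3.9 kcal/mol in electronic energy to 16.5 kcal/mol in free energy: by +12.6 kcal/mol. Two molecules become one unit at the saddle point, so free motion turns into vibration: the entropy term alone comes to +12.3 kcal/mol. 108 reactions counted for the class: a median correction of +12.3 kcal/mol, four in five between +11.3 kcal/mol and +13.9 kcal/mol; here it lies inside that range. What to try on a further reaction of the class: add 12.3 kcal/mol, allow a margin of 1.6 kcal/mol; at least four cases in five stayed inside that. For this reaction the sum is 16.2 kcal/mol, the computed barrier 16.5 kcal/mol: a gap of 0.3 kcal/mol, inside the margin.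

How often such an estimate holds was counted on some computed cases of the class; for further cases it may hold less often.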